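A: Here is the step as drawn: `c1ccc(cc1)CN(C(N[c:3]1cc(C)c[c:7](C)[cH:2]1)=O)CCCC.[CH3:8]>>c1cccc(CN(CCCC)C(=O)N[C:3]2C=C(C=[C:7]([C@@H:2]2[CH3:8])C)C)c1`. The forecaster thought of a carbon-centred radical attacking an aromatic ring. It reasoned that the cost would lie mainly in the partial loss of the ring's pi delocalisation and in the pyramidalisation of C2. It also reasoned that the strong new bond should largely offset that cost.

B: Where would the unpaired electron go?

A: The forecaster reasoned that the spin would sit on C3, on C7 and on the other methyl-bearing ring carbon. It thought that this would be the best arrangement the ring could offer. It also expected the nitrogen lone pair on C3 and the two ring methyl groups to stabilise that spin.

B: What about the substituents on either side of C2?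

A: The forecaster expected a small penalty from them. It assumed that the incoming methyl would largely avoid them.

B: How would that become a barrier?

A: The forecaster reasoned from an estimate for an unsubstituted ring. Spin stabilisation should take a little off that estimate, and the flanking groups should add back less than that. The forecaster concluded that the barrier should lie a little under the estimate.

B: And the new bond at the saddle point?

A: The forecaster expected a clearly exothermic step and therefore an early transition state. It reasoned that such a transition state should leave the forming C2-C8 bond long.

B: What stands behind the calculated values?

A: Here, barriers count from the separate molecules, as gas-phase electronic energy. OrbMol v2 (a neural network potential) produced both geometries and energies.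

B: What class of step is this, as drawn?

A: In kind, the step is an addition of a small carbon radical to a ring carbon of a six-membered aromatic ring.

B: How do the two sides compare in energy?

A: The computation returns a -18.5 kcal/mol reaction energy between the separate, relaxed molecules of both sides.

B: How high is the saddle point?

A: This step has a barrier of 6.7 kcal/mol; the blind forecast of 7.0 kcal/mol for the barrier lies 0.3 kcal/mol over the calculated value. The path was traced from a single initial conformer.

B: What do the ring bonds on either side of C2 look like?

A: The reactant has C3-C2 of length 1.40 Å at the path's start and C2-C7 at 1.39 Å in the path's first minimum. The transition state shows C3-C2 measuring 1.42 Å in the transition state and C2-C7 at 1.41 Å in the transition state.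

B: And in the product?

A: The optimised structure shows a C3-C2 length of 1.51 Å at the product end, C2-C7 at 1.50 Å at the end of the path and C2-C8 at 1.55 Å at the path's product end.

B: What is the new bond's length at the transition state?

A: The computed structure has C2-C8 of length 2.19 Å in the transition structure; the guess of 2.30 Å for C2-C8 is 0.11 Å longer than the calculated value. The potential imitates ωB97M-V with def2-TZVPD. The energy of the separated reactants was raised by four tenths of a kcal/mol, a correction fitted to DFT on similar steps.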